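Let us start at the board with what hangs on the reacting atoms. Here is the step as drawn: `CC[CH:7]=[N+:4]=[N-:2].C[C:1]#[C:3]c1ncco1>>CC[C@H:7]1[N:4]=[N:2][C:3](c2ncco2)=[C:1]1C` In the left-hand molecule C7 carries an ethyl group and one hydrogen, and it is joined to N4, which is joined in turn to the terminal N2. In the right-hand molecule the triple bond runs between C1 and C3: C1 carries a methyl group, and C3 carries the oxazole ring. C7-C1 forms and N2-C3 forms. C7-N4 drops to a single bond, and C1-C3 drops to a double bond. The atoms C7, N4, N2, C3 and C1 then make up a five-membered ring, with the ethyl group on C7, the methyl group on C1 and the oxazole ring on C3.

The step drawn here, read from left to right, is a 1,3-dipolar cycloaddition of a diazo compound to an alkyne.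

What would one expect from these structures alone? The forecaster reasoned that the oxazole ring should pull density toward itself and lower the orbitals of the alkyne. The forecaster expected this to bring the barrier down. It reasoned that the ethyl group meeting the methyl group would work against that. The forecaster reasoned that the linear alkyne would have to bend at the transition state, and that this would cost energy too. The forecaster reasoned that turning two pi bonds into two sigma bonds should send the step downhill. It expected the conjugation kept in the product to help, and it expected the new five-membered ring to take some of that back.

Now we need energies, and with them a convention: what follows is electronic energy at ωB97M-V/def2-TZVP on geometries from B3LYP-D3(BJ)/def2-SVP in the gas phase wherever nothing else is named, with each barrier counted from the complex of the two partners. The calculation gives a barrier in electronic energy above the complex of the two partners at ωB97M-V/def2-TZVP//B3LYP-D3(BJ)/def2-SVP in the gas phase that comes to 19.2 kcal/mol. The blind forecast of 17.0 kcal/mol for the barrier in electronic energy above the complex of the two partners at ωB97M-V/def2-TZVP//B3LYP-D3(BJ)/def2-SVP in the gas phase was 2.2 kcal/mol too low.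

That is one number for the saddle point, and we can quote others. Adding zero-point energy, we reach a barrier in electronic energy with zero-point energy above the complex of the two partners at ωB97M-V/def2-TZVP//B3LYP-D3(BJ)/def2-SVP in the gas phase that comes to 19.7 kcal/mol. The enthalpy of activation is the difference in heat content between the saddle point and its starting minimum, with vibrational and thermal energy included. For this step we write down a barrier in enthalpy above the complex of the two partners at ωB97M-V/def2-TZVP//B3LYP-D3(BJ)/def2-SVP in the gas phase that comes to 18.5 kcal/mol. Next on the board goes a barrier in free energy (harmonic, 1 atm) above the complex of the two partners at ωB97M-V/def2-TZVP//B3LYP-D3(BJ)/def2-SVP in the gas phase that comes to 22.5 kcal/mol. Treating the low modes the other way brings a barrier in free energy (low modes after Grimme, 1 atm) above the complex of the two partners at ωB97M-V/def2-TZVP//B3LYP-D3(BJ)/def2-SVP in the gas phase that comes to 21.2 kcal/mol. Moving to the other standard state, we write a barrier in free energy (harmonic, 1 M) above the complex of the two partners at ωB97M-V/def2-TZVP//B3LYP-D3(BJ)/def2-SVP in the gas phase that comes to 22.5 kcal/mol. For the low modes treated the second way, that standard state gives a barrier in free energy (low modes after Grimme, 1 M) above the complex of the two partners at ωB97M-V/def2-TZVP//B3LYP-D3(BJ)/def2-SVP in the gas phase that comes to 21.2 kcal/mol.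

Now we keep the structures and change the method. The barrier in electronic energy above the complex of the two partners in the gas phase, always with the saddle point and the minima on both sides as optimised at B3LYP-D3(BJ)/def2-SVP, comes to 18.2 kcal/mol at B3LYP-D3(BJ)/def2-SVP, 18.1 kcal/mol at B3LYP/6-31G(d), 17.1 kcal/mol at PBE0-D3(BJ)/def2-SVP, 20.6 kcal/mol at ωB97X-D/def2-SVP and 19.2 kcal/mol at ωB97M-V/def2-TZVP. We take the comparisons with the geometry's own level in turn. Set against B3LYP-D3(BJ)/def2-SVP, B3LYP/6-31G(d)//B3LYP-D3(BJ)/def2-SVP moves the barrier, counted from the complex of the two partners, by 0.1 kcal/mol, which counts as about the same, both in electronic energy in the gas phase. Set against B3LYP-D3(BJ)/def2-SVP, PBE0-D3(BJ)/def2-SVP//B3LYP-D3(BJ)/def2-SVP lowers the barrier, counted from the complex of the two partners, by 1.1 kcal/mol, both in electronic energy in the gas phase. Set against B3LYP-D3(BJ)/def2-SVP, ωB97X-D/def2-SVP//B3LYP-D3(BJ)/def2-SVP raises the barrier, counted from the complex of the two partners, by 2.4 kcal/mol, both in electronic energy in the gas phase.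

Last come the continuum models. Going from the gas phase to a conductor-like polarizable continuum model of acetonitrile at B3LYP-D3(BJ)/def2-SVP, in electronic energy, lowers the barrier, counted from the complex of the two partners, by 2.2 kcal/mol. With the second model of that solvent, going from the gas phase to the SMD (solvation model based on density) continuum model of acetonitrile at B3LYP-D3(BJ)/def2-SVP, in electronic energy, lowers the barrier, counted from the complex of the two partners, by 1.9 kcal/mol. The other solvent comes next. Going from the gas phase to a conductor-like polarizable continuum model of toluene at B3LYP-D3(BJ)/def2-SVP, in electronic energy, lowers the barrier, counted from the complex of the two partners, by 1.1 kcal/mol. With its second model, going from the gas phase to the SMD (solvation model based on density) continuum model of toluene at B3LYP-D3(BJ)/def2-SVP, in electronic energy, moves the barrier, counted from the complex of the two partners, by 0.5 kcal/mol, which counts as about the same.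

Where does the step lead? The step has a -50.9 kcal/mol reaction energy in electronic energy between the minima at the two ends of the path at B3LYP-D3(BJ)/def2-SVP in the gas phase. It also has a -55.8 kcal/mol reaction energy in electronic energy between the minima at the two ends of the path at ωB97M-V/def2-TZVP//B3LYP-D3(BJ)/def2-SVP in the gas phase. The blind forecast of -36.0 kcal/mol for the reaction energy in electronic energy between the minima at the two ends of the path at ωB97M-V/def2-TZVP//B3LYP-D3(BJ)/def2-SVP in the gas phase was 19.8 kcal/mol too high.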